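In `C[C:7]1=[C:2](c2ncco2)[N:3](C)[C:9](=[O:4])[C:6]1=O>>C[C:7](/[C:2](c1ncco1)=[N:3]/C)=[C:6]=O.[C-:9]#[O+:4]` the bonds to be made and broken are N3-C9 and C9-C6, and both break. The step drawn here, read from left to right, is a loss of carbon monoxide from a pyrrole-2,3-dione to an imidoylketene. The reactant `C[C:7]1=[C:2](c2ncco2)[N:3](C)[C:9](=[O:4])[C:6]1=O` is a five-membered ring of N3, C9, C6, C7 and C2. C9 carries O4 as a carbonyl oxygen and is bonded to both N3 and C6, and C6 carries a carbonyl oxygen of its own. C7 and C2 are joined by the double bond of the ring. N3 bears a methyl group, C7 bears a methyl group, and C2 bears an oxazole ring, attached through the carbon that lies between the oxazole nitrogen and oxygen. Loss of N3-C9 and C9-C6 takes C9 out of the ring with O4, and this pair leaves as `[C-:9]#[O+:4]`, in which C9-O4 rises to a triple bond. The remaining atoms form the open chain `C/[N:3]=[C:2](/[C:7](C)=[C:6]=O)c1ncco1`. In it N3-C2 rises to a double bond, C7-C2 drops to a single bond, and C6-C7 rises to a double bond, so that C6 is doubly bonded to both C7 and its oxygen. Nothing was optimised in a solvent model: the gas-phase geometries are kept, and the energy in such a model is computed on them as they are; barriers are told in electronic energy, at B3LYP-D3(BJ)/def2-SVP; a barrier is counted from the reactant at its lowest located minimum. For this step the calculation gives a barrier of 53.4 kcal/mol in the gas phase and of 55.6 kcal/mol in a conductor-like polarizable continuum model of toluene: the change of medium shifts the barrier by +2.2 kcal/mol. Looking at all 245 counted steps of this class, this change of medium moves the barrier by +2.8 kcal/mol in the median; +2.1 kcal/mol to +3.2 kcal/mol covers eight of ten steps; this step, itself counted, lies within that span. If a further step of this class is in question, the barrier in the gas phase plus 2.8 kcal/mol serves as the estimate of the one in the conductor-like model of toluene, the margin being 0.7 kcal/mol (so far does the span reach from its median); that margin is on the change of medium alone. On the present step 53.4 kcal/mol plus 2.8 kcal/mol comes out at 56.2 kcal/mol; the calculation in the conductor-like model of toluene gives 55.6 kcal/mol; the two lie 0.6 kcal/mol apart, inside the margin; with nothing added the gap would be 2.2 kcal/mol.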